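What sits on the reacting atoms? In `C[C:6](C)=[S+:4][O-:9]`, C6 carries two methyl groups and no hydrogen, and it is double-bonded to S4. S4 bears a formal positive charge and holds O9, which bears a formal negative charge. C6, S4 and O9 thus make a chain of three atoms with sulfur in the middle.

And on the other molecule? In the alkyne `C[C:2]#[C:5]c1ccccc1Cl`, a triple bond joins C2 and C5. C2 carries a methyl group. C5 carries a phenyl ring with chlorine on the ring carbon next to the one bonded to C5. Neither alkyne carbon has a hydrogen.

What do the two molecules become? The product as drawn is `C[C:6]1(C)[S:4][O:9][C:2](C)=[C:5]1c1ccccc1Cl`. It is one molecule with a five-membered ring that runs C6, S4, O9, C2, C5 and back to C6. Three of the ring atoms come from one molecule and two from the other. The formal charges on S4 and O9 are gone.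

Which bonds must change on the way? Two bonds form, C6-C5 and O9-C2, and they form in the same step. The two ends of the three-atom chain each bond to one alkyne carbon: C6 to the carbon with the chlorophenyl ring, O9 to the carbon with the methyl group. C6-S4 drops to a single bond. C5-C2 drops to a double bond. S4-O9 is drawn single on both sides of the arrow.

What stays as it was? No bond of the methyl groups or of the phenyl ring changes. The carbon with two methyl groups therefore ends up in the ring next to the carbon with the chlorophenyl ring.

How do the reacting atoms stand at the saddle point? C6, S4, O9, C2 and C5 form a ring of five atoms there.

How high is that saddle point?

Energies are electronic, at B3LYP-D3(BJ)/def2-SVP; the barrier is counted from the complex of the two partners; each number in a solvent rests on single points at the gas-phase geometries and is set against the gas phase; 0.5 kcal/mol or less counts as about the same. The calculation finds a barrier of 23.3 kcal/mol in the gas phase for this step. Acetonitrile raises the barrier by 1.7 kcal/mol in the conductor-like model and raises it by 1.4 kcal/mol in SMD. Toluene raises the barrier by 0.8 kcal/mol in the conductor-like model and raises it by 0.5 kcal/mol in SMD: the second counts as about the same as in the gas phase. Acetonitrile leaves the barrier 0.9 kcal/mol above where toluene leaves it, both in the conductor-like model.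

By charge is meant the IAO charge. The labelled atoms are the three-atom chain C6, S4, O9 and the alkyne carbons C2 and C5: C6-C5 and O9-C2 form, C6-S4 drops to a single bond and C5-C2 drops to a double bond, while S4-O9 is drawn single on both sides. Signs aside, the labelled atoms bear 0.33 e less charge at the transition state than at the reactant end of the path. Of every 100 steps computed alike whose labelled atoms bear over 0.10 e less charge, signs aside, at the transition state, acetonitrile in the conductor-like model lowers the barrier in 31, leaves it about the same in 35 and raises it in 34: this step is one of the 34 with the higher barrier; in SMD acetonitrile raises this step's barrier. The def2-SVP basis is too small for the bonds of oxidised sulfur. B3LYP-D3(BJ)/def2-SVP puts this step's gas-phase barrier too low: on the same geometries ωB97M-V/def2-TZVP gives 30.3 kcal/mol.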